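`C/[C:4](C1OCCO1)=[S+:8]\[O-:1].FC(F)(F)[CH:9]=[CH2:7]`

Two bonds have to be made, C4-C9 and O1-C7, and the reaction that makes them is drawn as `C/[C:4](C1OCCO1)=[S+:8]\[O-:1].FC(F)(F)[CH:9]=[CH2:7]>>C[C@:4]1(C2OCCO2)[S:8][O:1][CH2:7][C@@H:9]1C(F)(F)F`. As drawn, from left to right, this step is a 1,3-dipolar cycloaddition of a sulfine (a thiocarbonyl oxide) to an alkene. This sulfine has two forms, and this step starts from the one with the larger group on carbon across from the oxygen; its barrier and reaction energy count from that form alone. The sulfine is a chain of three atoms, C4, S8 and O1. C4 is double-bonded to S8, which carries a formal positive charge, and O1, at the end of the chain, carries a formal negative charge. Beyond S8, C4 bears two groups: a methyl group and a saturated five-membered ring of three carbon and two oxygen atoms, a dioxolane, attached through the carbon that lies between its two oxygens. The alkene partner is a two-carbon unit: C9 bears a trifluoromethyl group and one hydrogen, and C7 is a methylene end. The carbon end of the sulfine, C4, bonds to C9, and the oxygen end, O1, bonds to C7. C4-S8 drops to a single bond, and C9-C7 drops to a single bond. At the saddle point the reacting atoms form a ring of five atoms, exo with respect to the trifluoromethyl group. The product is a neutral five-membered ring in which S8 and O1 have lost their formal charges; C4 now bears no double bond, and C4 and C9 are stereocentres, each drawn with a defined configuration. The two barriers are taken from the separated molecules; one level serves throughout, B3LYP-D3(BJ)/def2-SVP, for geometries and harmonic frequencies too; free energies are for ideal gases at 1 atm each, 298.15 K; in this class two molecules meet at the saddle point. The Gibbs free energy of activation is the electronic barrier plus the changes in zero-point energy and thermal enthalpy, plus the entropy term, which is minus the temperature times the change in entropy. This step's barrier is 12.8 kcal/mol in electronic energy and 28.0 kcal/mol in free energy: a correction of +15.2 kcal/mol. At the saddle point the two partners travel and tumble as one body; the free motion that is lost shows in the entropy term, +14.4 kcal/mol by itself. 491 of this class's steps give a median correction of +14.9 kcal/mol; their middle four fifths span +14.0 kcal/mol to +15.8 kcal/mol; the step told here lies inside that range. A margin of 0.9 kcal/mol around the electronic barrier plus 14.9 kcal/mol took in at least four in five of these steps: keep it for a further step. Here: 27.7 kcal/mol by the sum, 28.0 kcal/mol by the calculation: 0.3 kcal/mol apart, inside the margin. Oxidised sulfur needs a larger basis than def2-SVP. With the geometries unchanged, a better level, ωB97M-V/def2-TZVP, gives this step an electronic barrier of 24.8 kcal/mol.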